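Beside the moving ring lies a pyrrolidine, whose nitrogen carries a sulfonyl group bearing a butoxyphenyl group and whose neighbouring carbon carries a hydroxamic acid: `S(=[O:8])(=O)(c1ccc(cc1)OCCCC)N1C/[C:6](C[C@@H]1C(=O)[NH:10]O)=[N:9]\[N:4]1[CH2:1][CH2:7][NH:2][CH2:5][CH2:11]1`. The origin of both energies and geometries is a neural network potential named OrbMol v2. The atoms C1-C7-N2-C5-C11-N4 form the moving ring, and its carbons C1, C7, C5 and C11 carry hydrogens alone. N2 bears H2, while N4 is bonded to N9, which in turn is double-bonded to the pyrrolidine carbon C6, making a hydrazone link between the two rings. The motion is a piperazine ring leaving its chair. The drawing leaves several matters open. How do H2 and N9 stand on the ring at the start, and into what form does the ring pass? Does the geometry at N4 change along the path, and does N2 keep its own? Does the substituent on N4 stay still while the ring moves? Does H10 of the hydroxamic acid approach O8 of the sulfonyl group? H2 on N2 is axial and N9 on N4 is equatorial in the starting chair. The ring sets out as a chair and ends as a boat-like form. In the chair the sum of the three bond angles at N4 is about 325°, at the saddle point 347°, in the boat-like form about 340°. In the chair the sum of the three bond angles at N2 is about 330°, at the saddle point 329°, in the boat-like form about 330°. At the transition state the twist about N9-N4 (zero when flat) comes to about 50°, and the group joined through N9-N4 turns as well. H10 sits on the hydroxamic nitrogen and O8 on the sulfur, both outside the moving ring and both attached through the pyrrolidine. The distance H10···O8 is 3.4 Å in the chair, 2.3 Å at the saddle point and 2.3 Å in the boat-like form. The energies of the path can now be set beside these shapes. Barriers start from the first minimum, as gas-phase electronic energy. The ring passes through a saddle point 12.2 kcal/mol above the start. The barrier comes from one initial conformer. The end lies 8.0 kcal/mol above the start. The other chair lies beyond this step and was not computed. The boat-like form faces a barrier of 4.2 kcal/mol for the way back. The potential was fitted to ωB97M-V/def2-TZVPD.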